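Which groups sit on the reacting atoms? The step as drawn is `C[C:8](=[O:6])[CH:9]=[C:5]=[O:3].N#Cc1cccc([CH:2]=[O:7])c1>>C[C:8]1=[CH:9][C:5](=[O:3])[O:7][C@H:2](c2cccc(C#N)c2)[O:6]1`. In the ketene partner, C5 carries a double bond to O3 and a double bond to C9. C9 bears one hydrogen and a single bond to C8. C8 is a ketone carbon, with a methyl group and a double bond to O6. In the other partner, C2 is an aldehyde carbon: it bears one hydrogen, a double bond to O7 and a benzene ring. That ring carries a cyano group meta to the aldehyde group.

Which atoms of the two partners end up joined? The four atoms O6, C8, C9 and C5 form an open chain in the ketene partner, and the aldehyde group offers the pair C2 and O7. In the product the chain ends are tied to that pair: O6 sits on C2, and O7 sits on C5. That gives a six-membered ring of C8, C9, C5, O7, C2 and O6. Two bonds form, O6-C2 and C5-O7.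

Where do the double bonds of the partners go? C2-O7 drops to a single bond, so the aldehyde carbon becomes a ring carbon with two oxygens, one hydrogen and the cyanophenyl group. O6-C8 drops to a single bond, and C8-C9 rises to a double bond, which leaves the methyl group on a ring alkene carbon. C9-C5 drops to a single bond. C5 bears O3 as a carbonyl oxygen and, through O7, completes an ester group in the ring. Every hydrogen stays on the atom it started on.

How high is the saddle point of this step? Each number in a solvent rests on single points at the gas-phase geometries, in electronic energy at B3LYP-D3(BJ)/def2-SVP, and is set against the gas phase; the barrier is counted from the complex of the two partners; up to 0.5 kcal/mol counts as about the same. The calculation finds a barrier of 6.9 kcal/mol in the gas phase. In acetonitrile the conductor-like model raises the barrier by 1.6 kcal/mol and SMD raises it by 0.9 kcal/mol. In toluene the conductor-like model raises the barrier by 0.8 kcal/mol and SMD leaves it unchanged to the tenth of a kcal/mol: the second counts as about the same as in the gas phase. Acetonitrile leaves the barrier 0.8 kcal/mol above where toluene leaves it, both in the conductor-like model.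

Which atoms take part in the bond changes? By charge is meant the IAO charge. The labelled atoms are the ketone carbon C8 and its oxygen O6, the ketene carbons C9 and C5 with O3, and the aldehyde carbon C2 with O7; O6-C2 and C5-O7 form, C8-C9 rises to a double bond, and O6-C8, C9-C5 and C2-O7 each drop to a single bond. At the transition state the labelled atoms bear about as much charge, signs aside, as at the reactant end of the path. Of every 100 steps computed alike whose labelled atoms bear about as much charge, signs aside, at the transition state, acetonitrile in the conductor-like model lowers the barrier in 46, leaves it about the same in 36 and raises it in 18: this step is one of the 18 with the higher barrier; in SMD acetonitrile raises this step's barrier.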